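In `C/[N:9]=[CH:6]/[CH-:4][N+:2]#[C:1]C1CCCC1>>C[n:9]1[cH:6][cH:4][n:2][c:1]1C1CCCC1`, a methyl group sits on N9 and a cyclopentyl group on C1, the two atoms at the ends of a chain of five atoms. As drawn, from left to right, this step is a ring closure of a C-imidoyl nitrile ylide to an imidazole. Along the chain, N9 is double-bonded to C6, which bears one hydrogen and a single bond to C4. C4 bears one hydrogen and the formal negative charge, and its other neighbour is N2. N2 has the formal positive charge and a triple bond to C1. The two chain ends N9 and C1 are the atoms that join, so C1-N9 forms. In the same step C6-N9 drops to a single bond, C4-C6 rises to a double bond, and the triple bond C1-N2 becomes a double bond. The product has no formal charges and carries a new five-membered ring, in which C1 now bears the cyclopentyl group and two ring nitrogens, and N9 bears the methyl group and two ring carbons. Barriers from the reactant at its lowest located minimum, in electronic energy, in the gas phase, on geometries optimised at B3LYP-D3(BJ)/def2-SVP. The barrier of this step: 3.7 kcal/mol at B3LYP-D3(BJ)/def2-SVP; 1.9 kcal/mol at ωB97M-V/def2-TZVP; the move, -1.8 kcal/mol. In its class 77 steps are computed alike, median move -0.5 kcal/mol; between -1.1 kcal/mol and +1.0 kcal/mol fall eight of ten moves: this step lies under the lower end of that span. In the median the class hardly moves, by -0.5 kcal/mol: what matters is the allowance; take the barrier at B3LYP-D3(BJ)/def2-SVP of a next step computed alike and add the median of its class; the barrier at ωB97M-V/def2-TZVP should lie within 1.5 kcal/mol of that: in eight of ten cases or more a counted step stayed within the allowance. This step itself: 3.7 kcal/mol at B3LYP-D3(BJ)/def2-SVP against 1.9 kcal/mol at ωB97M-V/def2-TZVP, 1.8 kcal/mol apart; with the median added 3.2 kcal/mol, 1.3 kcal/mol apart: within the allowance; the allowance is the greater distance from the median to an end of the span, so a step past the end nearer the median may still lie within it. This step belongs to the 77 steps counted.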